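Look at `O[N:5]([NH:9][N:7]=[CH2:1])[CH3:8]` before anything else, and ask what sits around the reacting atoms. N5 carries three things: a hydroxyl group, the methyl carbon C8 and the neighbouring nitrogen N9. N9 bears a hydrogen and is linked to N7, and N7 is joined by a double bond to the methylene carbon C1, which ends the chain. So the methyl group stands at one end of a chain of four atoms, N5, N9, N7 and C1, and the open methylene stands at the other.

Now look at the product, `O[N-:5]/[NH+:9]=[N:7]\[CH2:1][CH3:8]`. Where has the methyl group gone? It sits on C1. That means C8-N5 breaks and C8-C1 forms, and what was a methylene end is now part of an ethyl group on N7. What happens along the chain between them? C1-N7 drops to a single bond, N7-N9 rises to a double bond, and N5-N9 gains double-bond character by the computed bond orders. As drawn, the product has a negative formal charge on N5, which keeps its hydroxyl group, and a positive one on N9, which keeps its hydrogen.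

You see the whole step now: one methyl group leaves nitrogen and arrives at carbon. How high is the saddle point for that move, and how does the number depend on the level you ask? A convention is needed before any energy: unless something else is named, an energy here is an electronic energy at B3LYP-D3(BJ)/def2-SVP in the gas phase, and a barrier is counted from the minimum at the reactant end of the path. The saddle point and the minima on both sides of it were optimised there, and every other level is a single point on those geometries.

For the methyl shift, the barrier in electronic energy above the minimum at the reactant end of the path in the gas phase, always with the saddle point and the minima on both sides as optimised at B3LYP-D3(BJ)/def2-SVP, comes to 59.6 kcal/mol at B3LYP-D3(BJ)/def2-SVP, 60.7 kcal/mol at B3LYP/def2-SVP, 65.9 kcal/mol at M06-2X/def2-TZVP and 64.3 kcal/mol at ωB97M-V/def2-TZVP.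

And the two ends of the path, how do they compare in energy? At the geometry's own level you get a reaction energy in electronic energy between the minima at the two ends of the path at B3LYP-D3(BJ)/def2-SVP in the gas phase that comes to -0.1 kcal/mol. Next comes a reaction energy in electronic energy between the minima at the two ends of the path at B3LYP/def2-SVP//B3LYP-D3(BJ)/def2-SVP in the gas phase that comes to -0.5 kcal/mol. With the third level you find a reaction energy in electronic energy between the minima at the two ends of the path at M06-2X/def2-TZVP//B3LYP-D3(BJ)/def2-SVP in the gas phase that comes to 4.3 kcal/mol. The fourth yields a reaction energy in electronic energy between the minima at the two ends of the path at ωB97M-V/def2-TZVP//B3LYP-D3(BJ)/def2-SVP in the gas phase that comes to 3.5 kcal/mol.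

Now set each barrier against that of the geometry's own level, in the same order. To begin, going from B3LYP-D3(BJ)/def2-SVP to B3LYP/def2-SVP//B3LYP-D3(BJ)/def2-SVP, in electronic energy in the gas phase, raises the barrier, counted from the minimum at the reactant end of the path, by 1.1 kcal/mol. Then, going from B3LYP-D3(BJ)/def2-SVP to M06-2X/def2-TZVP//B3LYP-D3(BJ)/def2-SVP, in electronic energy in the gas phase, raises the barrier, counted from the minimum at the reactant end of the path, by 6.3 kcal/mol. Finally, going from B3LYP-D3(BJ)/def2-SVP to ωB97M-V/def2-TZVP//B3LYP-D3(BJ)/def2-SVP, in electronic energy in the gas phase, raises the barrier, counted from the minimum at the reactant end of the path, by 4.7 kcal/mol.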